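`Cl/[CH:7]=[CH:1]\[CH:8]=[CH2:5].N#C/[CH:4]=[CH:9]/Cl`

Six carbon atoms, C5, C8, C1, C7, C9 and C4, make up the ring of reacting atoms at the saddle point, and every bond that changes lies in it. The diene `Cl/[CH:7]=[CH:1]\[CH:8]=[CH2:5]` carries a chlorine atom on C7 and ends in the methylene carbon C5. The alkene `N#C/[CH:4]=[CH:9]/Cl` carries the cyano group on C4 and a chlorine atom on C9. In the product `N#C[C@@H:4]1[CH2:5][CH:8]=[CH:1][C@H:7](Cl)[C@H:9]1Cl` two new bonds are present: C5-C4 forms and C7-C9 forms. C5-C8 drops to a single bond, C1-C7 drops to a single bond, and C4-C9 drops to a single bond. C8-C1 rises to a double bond. The product is a cyclohexene in which the two chlorine-bearing carbons stand side by side, next to the carbon with the cyano group. The saddle point that was located is the exo one.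

The saddle point and the minima on both sides were optimised at B3LYP-D3(BJ)/def2-SVP in the gas phase; every other level enters as a single point on those structures. How high is the barrier, and how does the number depend on the level named with it? As to the convention, barriers are counted from the separated molecules; unless something else is named they are given in electronic energy, in the gas phase, at B3LYP-D3(BJ)/def2-SVP.

The shifts come before the barriers themselves. Within the geometry's own level one term can be set apart: at B3LYP-D3(BJ)/def2-SVP, in electronic energy, the D3(BJ) dispersion term lowers the barrier, counted from the separated molecules, by 11.5 kcal/mol. With the dispersion term left out and the basis set exchanged, in electronic energy in the gas phase, the change from B3LYP-D3(BJ)/def2-SVP to B3LYP/6-31G(d)//B3LYP-D3(BJ)/def2-SVP raises the barrier, counted from the separated molecules, by 11.9 kcal/mol. Next come the two levels built on another functional. In electronic energy in the gas phase, the change from B3LYP-D3(BJ)/def2-SVP to M06-2X/6-31G(d)//B3LYP-D3(BJ)/def2-SVP raises the barrier, counted from the separated molecules, by 3.4 kcal/mol. In electronic energy in the gas phase, the change from B3LYP-D3(BJ)/def2-SVP to M06-2X/def2-TZVP//B3LYP-D3(BJ)/def2-SVP raises the barrier, counted from the separated molecules, by 6.5 kcal/mol. For the remaining level, in electronic energy in the gas phase, the change from B3LYP-D3(BJ)/def2-SVP to PBE0-D3(BJ)/def2-TZVP//B3LYP-D3(BJ)/def2-SVP raises the barrier, counted from the separated molecules, by 2.2 kcal/mol.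

What, then, does the energy of the whole step come to? At the geometry's own level the calculation finds a reaction energy in electronic energy between the separate, relaxed molecules of the two sides at B3LYP-D3(BJ)/def2-SVP in the gas phase that comes to -44.6 kcal/mol. One of the single-point levels yields a reaction energy in electronic energy between the separate, relaxed molecules of the two sides at B3LYP/6-31G(d)//B3LYP-D3(BJ)/def2-SVP in the gas phase that comes to -34.3 kcal/mol. Another yields a reaction energy in electronic energy between the separate, relaxed molecules of the two sides at M06-2X/6-31G(d)//B3LYP-D3(BJ)/def2-SVP in the gas phase that comes to -49.7 kcal/mol.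

The barriers themselves can now be set side by side, each tied to its level: keeping the structures of the saddle point and of the minima on both sides as B3LYP-D3(BJ)/def2-SVP gave them, the barrier in electronic energy above the separated molecules in the gas phase is 18.5 kcal/mol at B3LYP-D3(BJ)/def2-SVP, 30.5 kcal/mol at B3LYP/6-31G(d), 30.1 kcal/mol at B3LYP/def2-SVP, 21.9 kcal/mol at M06-2X/6-31G(d), 25.1 kcal/mol at M06-2X/def2-TZVP and 20.7 kcal/mol at PBE0-D3(BJ)/def2-TZVP.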